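`CO[C:4]1=[CH:1]C[CH:9]=[CH:7]1.N#C/[CH:5]=[CH:2]/Cl`

Let us start with the bonds. C1-C2 forms and C9-C5 forms, and these two new bonds join the diene `CO[C:4]1=[CH:1]C[CH:9]=[CH:7]1` to the alkene `N#C/[CH:5]=[CH:2]/Cl`. Inside the five-membered ring, C1-C4 drops to a single bond and C7-C9 drops to a single bond, while C4-C7 rises to a double bond. In the alkene, C2-C5 drops to a single bond. We write the whole thing out as `CO[C:4]1=[CH:1]C[CH:9]=[CH:7]1.N#C/[CH:5]=[CH:2]/Cl>>CO[C:4]1=[CH:7][C@H:9]2C[C@@H:1]1[C@@H:2](Cl)[C@@H:5]2C#N`. The methoxy group stands on C4, the chlorine on C2 and the cyano group on C5. At the transition state the reacting atoms form a ring of six atoms, and the approach we are looking at is the exo one.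

Now the question we really want on the board. How high is the barrier of this step? And when we say barrier, which number do we mean? There is one saddle point here, yet several correct ways of quoting its height. We need a convention before we write any energy: the level is ωB97M-V/def2-TZVP//B3LYP-D3(BJ)/def2-SVP in the gas phase and the energies are given in electronic energy, unless something else is named; a barrier is counted from the separated molecules.

With that fixed, the calculation gives a 14.1 kcal/mol barrier in electronic energy above the separated molecules at ωB97M-V/def2-TZVP//B3LYP-D3(BJ)/def2-SVP in the gas phase. This is the bare number, and we walk on from it one kind of energy at a time.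

What does the zero-point energy do? Here going from electronic energy to electronic energy with zero-point energy at B3LYP-D3(BJ)/def2-SVP in the gas phase raises the barrier, counted from the separated molecules, by 1.9 kcal/mol. The barrier of that kind then stands as a 16.0 kcal/mol barrier in electronic energy with zero-point energy above the separated molecules at ωB97M-V/def2-TZVP//B3LYP-D3(BJ)/def2-SVP in the gas phase.

Next comes the enthalpy, where we find a 15.3 kcal/mol barrier in enthalpy above the separated molecules at ωB97M-V/def2-TZVP//B3LYP-D3(BJ)/def2-SVP in the gas phase.

Then the free energy. We write down a 29.4 kcal/mol barrier in free energy (harmonic, 1 atm) above the separated molecules at ωB97M-V/def2-TZVP//B3LYP-D3(BJ)/def2-SVP in the gas phase. The free energy of activation is the difference in free energy between the saddle point and the starting molecules, and it is the quantity that enters the rate constant in transition state theory. In the frequency calculation, going from electronic energy to free energy (harmonic, 1 atm) at B3LYP-D3(BJ)/def2-SVP in the gas phase raises the barrier, counted from the separated molecules, by 15.3 kcal/mol.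

How are the low modes handled? With the other treatment the computed value is a 29.8 kcal/mol barrier in free energy (low modes after Grimme, 1 atm) above the separated molecules at ωB97M-V/def2-TZVP//B3LYP-D3(BJ)/def2-SVP in the gas phase.

What remains is the standard state. Keeping that treatment of the low modes, we obtain a 27.9 kcal/mol barrier in free energy (low modes after Grimme, 1 M) above the separated molecules at ωB97M-V/def2-TZVP//B3LYP-D3(BJ)/def2-SVP in the gas phase. Going back to the harmonic treatment, the last line on the board is a 27.5 kcal/mol barrier in free energy (harmonic, 1 M) above the separated molecules at ωB97M-V/def2-TZVP//B3LYP-D3(BJ)/def2-SVP in the gas phase.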